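Two bonds are at stake in `C[Si](C)(C)C[S@:2]([CH2:4][CH:3]=[CH2:9])=[O:7]>>C[Si](C)(C)C[S:2][O:7][CH2:9][CH:3]=[CH2:4]`: C9-O7 forms, joining the oxygen to the terminal alkene carbon, and C4-S2 breaks, parting the three-carbon chain from sulfur at its other end. The reactant is a sulfoxide. Its sulfur S2, drawn with a defined configuration, bears O7 through a double bond, the methylene carbon C4 of an allyl group, and a trimethylsilylmethyl group, whose methylene carbon stands between S2 and the silicon. C4 is joined to C3, which carries one hydrogen and the double bond to the terminal methylene carbon C9; the allyl group has no substituent on any of its three carbons. At the transition state, S2, O7, C9, C3 and C4 form a ring of five atoms. In the same step, C3-C4 rises to a double bond, C9-C3 drops to a single bond, and S2-O7 drops to a single bond. The product is an open-chain sulfenate ester: O7 now stands between S2 and C9, and C4 is a terminal methylene carbon.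

We have computed 32 reactions of this reaction's class ourselves and counted them into a card (the numbers of one class's reactions, counted together); as drawn, each of them is a [2,3]-sigmatropic rearrangement of an allylic sulfoxide or selenoxide (the Mislow-Evans type); without exception they start from allyl methyl sulfoxide, an allyl methyl sulfoxide with a group on the middle carbon, an (E) group on the far end carbon or two methyl groups on the far end carbon of the allyl part, or a sulfoxide with an unsubstituted allyl group and a carbon group other than methyl on sulfur; their size: 6 to 11 non-hydrogen atoms in all. The setting: electronic energy, ωB97M-V/def2-TZVP//B3LYP-D3(BJ)/def2-SVP, the gas phase; a barrier is measured from the minimum at the reactant end of the path. With 25.6 kcal/mol as their median, eight of ten of the card's barriers fall between 23.8 kcal/mol and 28.6 kcal/mol. The card's test on itself: each member is left out in turn and given the median of the others; the mean absolute error is 1.6 kcal/mol, and 75% of the estimates lie within two kcal/mol. Without this reaction in the count the card's median, its estimate, is 25.6 kcal/mol. Computed for this reaction itself, the barrier is 26.4 kcal/mol. Of the card's barriers eight in ten fill a range, and this one lies inside it. Estimate and calculation lie 0.8 kcal/mol apart, the estimate too low; on the mean the card errs by 1.6 kcal/mol, so this miss is the smaller. At the saddle point, for C9-O7 the card's middle eight tenths run from 2.02 Å to 2.12 Å, the card's estimate is 2.07 Å, the calculated length 2.08 Å; for C4-S2 the card's middle eight tenths run from 2.42 Å to 2.54 Å, the card's estimate is 2.49 Å, the calculated length 2.48 Å.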